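Which groups sit on the reacting atoms of `C=N[C:6](=C)[C:3]#[N:5]>>C=N[C:6](=C)[N+:5]#[C-:3]`? C6 carries a cyano group, whose carbon is C3 and whose nitrogen is N5, a methylene end through a double bond, and the nitrogen of a carbon-nitrogen double bond that ends in a second methylene. A class here gathers steps in which the same bonds change; in this step a carbon-nitrogen bond forms and a carbon-carbon bond breaks; its fellow members are steps that start from one molecule, from two public data sets, recomputed here. For the class it counts which bonds change and which of them share an atom, nothing else in the molecule; no member has more than 10 non-hydrogen atoms.

What kind of molecule is the reactant? It is an open chain with a branch at C6, made of six heavy atoms: four carbons and two nitrogens. It has no ring and no formal charges. C3 is joined to C6 by a single bond and to N5 by a triple bond, and N5 has no other neighbour.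

Which bonds change? C6-C3 breaks and C6-N5 forms, and C6 is the atom that the two bonds share. Both C3 and N5 belong to the same cyano unit, which is attached to C6 through its carbon in the reactant and through its nitrogen in the product.

What is new in the product? The molecule `[C-:3]#[N+:5][C:6](=C)N=C` is an isocyanide: N5 is now bonded to C6 and bears a formal positive charge, while C3 is now terminal and bears a formal negative charge.

Gas phase, electronic energies, barriers from the minimum at the reactant end of the path; the geometries come from B3LYP-D3(BJ)/def2-SVP.

This step's barrier is 56.2 kcal/mol at B3LYP-D3(BJ)/def2-SVP and 51.9 kcal/mol at ωB97M-V/def2-TZVP: it moves by -4.3 kcal/mol. Among the 297 steps of its class computed alike the median move is -1.9 kcal/mol; between -5.2 kcal/mol and +5.7 kcal/mol lie eight of ten: this step lies inside that span. The class moves by -1.9 kcal/mol in the median, by less than its allowance; on a single step the median may help or not; for a next step of this class computed alike, add the class's median to its barrier at B3LYP-D3(BJ)/def2-SVP and allow 7.6 kcal/mol either way for the barrier at ωB97M-V/def2-TZVP: it held in eight of ten or more of these steps. This step's own barriers, 56.2 kcal/mol at B3LYP-D3(BJ)/def2-SVP and 51.9 kcal/mol at ωB97M-V/def2-TZVP, differ by 4.3 kcal/mol; the sum with the median, 54.3 kcal/mol, is 2.4 kcal/mol off, within the allowance. The 297 steps counted include this step.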